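`C[C:2]1=[N+:1]([O-:3])CCC1.COCC[C:6]#[CH:8]`

Look first at what is drawn. Both reactions start from the same five-membered cyclic nitrone, `C[C:2]1=[N+:1]([O-:3])CCC1`, which has a methyl group on C2 and its oxygen, O3, on N1. The partner in each case is a terminal alkyne: C8 carries only its hydrogen, and C6 carries a methylene group. In the methoxymethyl member that methylene bears the methoxymethyl group, and the alkyne is `[CH:8]#[C:6]CCOC`. In the methoxycarbonyloxy member the same methylene bears the methoxycarbonyloxy group, and the alkyne is `[CH:8]#[C:6]COC(=O)OC`. That is the whole change, and it sits one atom away from C6, which takes on a new bond.

The two reactions as drawn are `C[C:2]1=[N+:1]([O-:3])CCC1.COCC[C:6]#[CH:8]>>COCC[C:6]1=[CH:8][O:3][N:1]2CCC[C@@:2]21C` and `C[C:2]1=[N+:1]([O-:3])CCC1.COC(=O)OC[C:6]#[CH:8]>>COC(=O)OC[C:6]1=[CH:8][O:3][N:1]2CCC[C@:2]21C`. C2-C6 forms and O3-C8 forms, and a five-membered ring closes through C2, C6, C8, O3 and N1. C2-N1 drops to a single bond, and C6-C8 drops from a triple to a double bond.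

From these structures the forecaster reasoned that the oxygen of the methoxycarbonyloxy group would draw electrons from the alkyne and lower its vacant orbitals. That should tighten the interaction with the nitrone. The methoxy oxygen one carbon further out should act much more weakly, and that alkyne should behave like a plain alkyl alkyne. The forecaster expected the methoxycarbonyloxy member to have the lower barrier, and it guessed a figure for the gap.

Unless something else is named, barriers are counted from the separated molecules and given in electronic energy, in the gas phase, at ωB97M-V/def2-TZVP//B3LYP-D3(BJ)/def2-SVP. On the order of the two members, the blind forecast that the methoxycarbonyloxy member would have the lower barrier holds: the barrier in electronic energy above the separated molecules at ωB97M-V/def2-TZVP//B3LYP-D3(BJ)/def2-SVP in the gas phase for the methoxymethyl member, 14.0 kcal/mol, is higher than that for the methoxycarbonyloxy member, 10.7 kcal/mol. The blind forecast of 1.2 kcal/mol for the gap by which the methoxycarbonyloxy member would lie below the other, both barriers taken in electronic energy above the separated molecules at ωB97M-V/def2-TZVP//B3LYP-D3(BJ)/def2-SVP in the gas phase, came out 2.1 kcal/mol too small. In the calculation, the barrier in electronic energy above the separated molecules at ωB97M-V/def2-TZVP//B3LYP-D3(BJ)/def2-SVP in the gas phase of the methoxycarbonyloxy member lies 3.3 kcal/mol below that of the methoxymethyl member.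

Now to the transition states, where the reacting atoms form a ring of five atoms in both members. By bond order is meant the Wiberg bond order in the IAO basis, by charge the IAO charge, at B3LYP-D3(BJ)/def2-SVP. The changed group stands next to C6. The bond to ask about next is C2-C6, and then O3-C8. O3-C8 and C2-C6 are about equally far along at the transition state of the methoxymethyl member, and O3-C8 and C2-C6 are about equally far along at the transition state of the methoxycarbonyloxy member. Between the members, the two members are about the same in the share of its change in bond order that C2-C6 has made, the share of its change in bond order that O3-C8 has made, the charge on C2 and the charge on O3, all at the transition state. The transition state is early in both members.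

The alkyne carbons remain. At C6, the charge on C6 at the transition state of the methoxymethyl member, -0.13 e, is more positive than that at the transition state of the methoxycarbonyloxy member, -0.16 e. At C8, the charge on C8 at the transition state of the methoxycarbonyloxy member, -0.13 e, is more positive than that at the transition state of the methoxymethyl member, -0.16 e.

For the computed end of the step, the reaction energy in electronic energy between the separate, relaxed molecules of the two sides at ωB97M-V/def2-TZVP//B3LYP-D3(BJ)/def2-SVP in the gas phase for the methoxycarbonyloxy member, -50.6 kcal/mol, is lower than that for the methoxymethyl member, -45.4 kcal/mol. Finally, the barrier in electronic energy above the separated molecules at B3LYP-D3(BJ)/def2-SVP in the gas phase for the methoxycarbonyloxy member, 5.6 kcal/mol, is lower than that for the methoxymethyl member, 8.5 kcal/mol.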